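Hydroxy groups and a ring oxygen sit on the reacting atoms of this step: `O[C:7]1=[CH:3]C[C:4](O)=[CH:6]O1>>O[C@@:7]12O[C@@H:6]1[C@:4]1(O)C[C@H:3]21`.

The steps of one class all share one pattern of changing bonds between the same elements; in this step two carbon-carbon bonds form and two carbon-carbon double bonds become single bonds; the members are steps that start from one molecule, taken from a public data set and computed anew. The sorting looks at the changing bonds and at which of them share an atom, at nothing beyond in the molecule; the members hold up to 9 non-hydrogen atoms.

What is the starting molecule? It is a six-membered ring of five carbons and one oxygen, with double bonds C7-C3 and C4-C6 and a methylene carbon between C3 and C4. The ring oxygen joins C7 to C6.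

What does each reacting atom carry? C7 bears a hydroxy group and the ring oxygen, C6 a hydrogen and the ring oxygen. C4 bears a hydroxy group and the methylene carbon, C3 a hydrogen and the methylene carbon.

Which bonds change? C7-C6 forms and C4-C3 forms, each joining an end of one double bond to an end of the other. C7-C3 drops to a single bond, and C4-C6 drops to a single bond. At the saddle point the reacting atoms form a ring of four atoms.

What is new in the product? The new bond C7-C6 closes a three-membered ring with the oxygen, and the new bond C4-C3 closes a three-membered ring with the methylene carbon. Between them lies a four-membered ring of C7, C3, C4 and C6. Of the four single bonds at each of these carbons, three lie in rings; the fourth goes to hydroxy on C7 and C4, to hydrogen on C3 and C6.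

Geometries from B3LYP-D3(BJ)/def2-SVP; on them electronic energies in the gas phase, barriers from the minimum at the reactant end of the path.

At M06-2X/def2-TZVP this step's barrier is 86.4 kcal/mol, at ωB97M-V/def2-TZVP 84.6 kcal/mol: a move by -1.8 kcal/mol. Eight of ten of the 53 steps of its class computed alike show a move between -2.1 kcal/mol and +1.3 kcal/mol, with a median of -0.8 kcal/mol: this step lies inside that span. The class's median move, -0.8 kcal/mol, is smaller than the allowance, so it is the allowance that counts; the barrier at ωB97M-V/def2-TZVP of a next step computed alike is estimated by its barrier at M06-2X/def2-TZVP with the class's median added, give or take 2.1 kcal/mol: in the class itself that held for eight of ten or more of the steps. 1.8 kcal/mol is this step's miss with nothing added, 1.0 kcal/mol its miss with the median added (86.4 kcal/mol gives 85.6 kcal/mol, against 84.6 kcal/mol at ωB97M-V/def2-TZVP); the second is within the allowance. The 53 steps counted include this step.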